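`Fc1cc(F)cc([N+:8]([BH3-:6])=[CH2:5])c1>>Fc1cc(F)cc([N:8]([BH2:6])[CH3:5])c1`

`COc1ccc([N+:8]([BH3-:6])=[CH2:5])cc1>>COc1ccc([N:8]([BH2:6])[CH3:5])cc1`

Read from left to right, both reactions drawn here are of one class: each is a hydride shift from boron to carbon in the Lewis adduct of a borane and an imine.

The single change between the two structures is the aryl group on N8: the 3,5-difluorophenyl member carries a ring with two fluorine atoms, and the 4-methoxyphenyl member carries a ring with one methoxy group. In the 3,5-difluorophenyl member, both fluorine atoms stand meta to the ring carbon bonded to N8; in the 4-methoxyphenyl member, the methoxy group stands para to that carbon. Each reactant carries two formal charges. N8 is positive and is bonded to the aryl ring, to the methylene carbon C5 by a double bond, and to B6. B6 is negative and bears three hydrogens, H6 among them. The reaction is the same in both members: B6-H6 breaks, H6-C5 forms, and C5-N8 drops to a single bond. The aryl group therefore sits on an atom next to the two atoms that exchange H6, and the fluorine atoms and the methoxy group stand further off, on the ring. Each product is neutral: N8 carries the aryl ring, a methyl group made up of C5 and the former H6, and B6 with its two remaining hydrogens.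

The two barriers have one kind of zero: the reactant at its lowest located minimum; a gap is called only where it is larger than 1.0 kcal/mol; both kinds of energy rest on the geometries computed at B3LYP-D3(BJ)/def2-SVP, and the harmonic frequencies are computed there too; every barrier below is computed at B3LYP-D3(BJ)/def2-SVP in the gas phase; a free energy here means 298.15 K and an ideal gas at 1 atm for every molecule. In electronic energy the barrier is 25.6 kcal/mol for the 3,5-difluorophenyl member and 28.0 kcal/mol for the 4-methoxyphenyl member; the 3,5-difluorophenyl member's is the lower by 2.4 kcal/mol. For the 3,5-difluorophenyl member the barrier in free energy is 24.4 kcal/mol, for the 4-methoxyphenyl member it is 26.5 kcal/mol: the 3,5-difluorophenyl member has the lower one, by 2.1 kcal/mol. The barriers move by -1.2 kcal/mol for the 3,5-difluorophenyl member and by -1.5 kcal/mol for the 4-methoxyphenyl member between electronic energy and free energy; the gap, the 4-methoxyphenyl member's barrier less the 3,5-difluorophenyl member's, goes from +2.4 kcal/mol to +2.1 kcal/mol: a move of 0.3 kcal/mol. Among 115 counted pairs that 80 reactions of the class form, barriers move by 0.7 kcal/mol in the median, gaps by 0.6 kcal/mol, each taken without its sign; in eight of ten pairs the gap moves by 1.3 kcal/mol at most; the order that is called in electronic energy, in 75 pairs, stands in free energy in 66, is turned round in none and is too close to call in 9; the count holds this pair too. As for a further pair of this class, the estimate of the gap in free energy is the gap in electronic energy, to within 1.3 kcal/mol in eight cases of ten; a single barrier moves further, though by less than twice as much: 0.7 kcal/mol in the median against 0.6 kcal/mol; the 1.3 kcal/mol comes from the spread of the gaps' moves and holds nothing of the error of the harmonic treatment. This pair's gap moves by 0.3 kcal/mol, within the 1.3 kcal/mol that eight of ten keep; the 3,5-difluorophenyl member has the lower barrier in electronic energy and in free energy alike: the order holds.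

How often such an estimate holds was counted on some computed cases of the class; for further cases it may hold less often.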